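`CC[C@@:5]1(c2cccc([N+](=O)[O-])c2)[CH2:4][C:2](=O)[O:3]1`

Note to self: one saddle point, several barrier numbers, so keep them apart.

C5 carries an ethyl group and a nitro-substituted aryl ring. C2 is the carbonyl carbon, C4 is a methylene, and O3 is the ring oxygen. The lactone ring has four members. The reaction as drawn: `CC[C@@:5]1(c2cccc([N+](=O)[O-])c2)[CH2:4][C:2](=O)[O:3]1>>CC[C:5](c1cccc([N+](=O)[O-])c1)=[O:3].O=[C:2]=[CH2:4]`.

As drawn, from left to right, this step is a [2+2] cycloreversion of a beta-lactone to a ketene and a carbonyl compound.

C4-C5 and O3-C2 break. C5-O3 rises to a double bond in the ketone, and C4-C2 rises to a double bond in ketene.

From the structures alone, ketene would be a high-energy piece. The forecaster reasoned that its cumulated double bonds would cost energy that opening the four-membered ring would only partly repay. It expected the step to be uphill, since the reverse addition of ketene to an aryl ketone should be downhill. The forecaster judged that the saddle point would have lost much of both ring bonds with the new double bonds still incomplete. It expected a barrier above the reaction energy for that reason. The forecaster thought the ethyl and aryl groups on C5 would lower the barrier somewhat.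

So how high is the climb? Convention for these notes: energies are given in electronic energy at ωB97M-V/def2-TZVP//B3LYP-D3(BJ)/def2-SVP in the gas phase, unless something else is named, and a barrier is counted from the reactant at its lowest located minimum. The calculation finds a barrier of 55.0 kcal/mol in electronic energy above the reactant at its lowest located minimum at ωB97M-V/def2-TZVP//B3LYP-D3(BJ)/def2-SVP in the gas phase. On the height of the saddle point, the blind forecast of 50.0 kcal/mol for the barrier in electronic energy above the reactant at its lowest located minimum at ωB97M-V/def2-TZVP//B3LYP-D3(BJ)/def2-SVP in the gas phase was 5.0 kcal/mol too low.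

Now the kinds of energy, starting from that bare number. The next stop is a barrier of 52.4 kcal/mol in electronic energy with zero-point energy above the reactant at its lowest located minimum at ωB97M-V/def2-TZVP//B3LYP-D3(BJ)/def2-SVP in the gas phase.

The enthalpy of activation is the heat content of the saddle point minus that of the reactant at constant pressure, with zero-point and thermal energy included. For this step the climb comes out as a barrier of 52.8 kcal/mol in enthalpy above the reactant at its lowest located minimum at ωB97M-V/def2-TZVP//B3LYP-D3(BJ)/def2-SVP in the gas phase.

Then comes a barrier of 52.0 kcal/mol in free energy (harmonic, 1 atm) above the reactant at its lowest located minimum at ωB97M-V/def2-TZVP//B3LYP-D3(BJ)/def2-SVP in the gas phase. Changing the treatment of the low modes gives a barrier of 52.0 kcal/mol in free energy (low modes after Grimme, 1 atm) above the reactant at its lowest located minimum at ωB97M-V/def2-TZVP//B3LYP-D3(BJ)/def2-SVP in the gas phase. The standard state is the last choice, and there the step shows a barrier of 52.0 kcal/mol in free energy (low modes after Grimme, 1 M) above the reactant at its lowest located minimum at ωB97M-V/def2-TZVP//B3LYP-D3(BJ)/def2-SVP in the gas phase. Going from electronic energy to free energy (low modes after Grimme, 1 M) at B3LYP-D3(BJ)/def2-SVP in the gas phase lowers the barrier, counted from the reactant at its lowest located minimum, by 3.0 kcal/mol.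

Where does the count start? The reactant side is one molecule. Counted from the path's own end, the step has a barrier of 55.0 kcal/mol in electronic energy above the minimum at the reactant end of the path at ωB97M-V/def2-TZVP//B3LYP-D3(BJ)/def2-SVP in the gas phase.

Finally, where the step leads. The path closes with a reaction energy in electronic energy between the minima at the two ends of the path at B3LYP-D3(BJ)/def2-SVP in the gas phase that comes to 22.1 kcal/mol. The step also shows a reaction energy in electronic energy between the minima at the two ends of the path at ωB97M-V/def2-TZVP//B3LYP-D3(BJ)/def2-SVP in the gas phase that comes to 24.6 kcal/mol. It further has a reaction energy in electronic energy between the separate, relaxed molecules of the two sides at ωB97M-V/def2-TZVP//B3LYP-D3(BJ)/def2-SVP in the gas phase that comes to 27.4 kcal/mol. The blind forecast of 22.0 kcal/mol for the reaction energy in electronic energy between the separate, relaxed molecules of the two sides at ωB97M-V/def2-TZVP//B3LYP-D3(BJ)/def2-SVP in the gas phase was 5.4 kcal/mol too low.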